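`O=[C:1]1[C@H:4]2[CH:2]=[CH:3][C@@:10](c3ccccc3)([O:11]1)[CH:7]=[C:6]2CO`

I start with what sits where. C10 is a bridgehead carbon. It carries a phenyl group and the ring oxygen O11, and it is joined to C3 and C7. C4 is the other bridgehead carbon. It carries one hydrogen and is joined to C1, C2 and C6. C1 is the carbonyl carbon of the lactone, and it is bonded to O11. C6 carries a hydroxymethyl group and is double-bonded to C7. C2 and C3 share the other double bond. So C2, C3, C10, C7, C6 and C4 make a ring of six carbons, bridged by C1 and O11.

Here is the step as drawn: `O=[C:1]1[C@H:4]2[CH:2]=[CH:3][C@@:10](c3ccccc3)([O:11]1)[CH:7]=[C:6]2CO>>O=[C:1]=[O:11].OC[c:6]1[cH:4][cH:2][cH:3][c:10](-c2ccccc2)[cH:7]1`.

The step drawn here, read from left to right, is a retro-Diels-Alder loss of carbon dioxide from the bicyclic adduct of a 2-pyrone and an alkyne.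

Two bonds break: C4-C1 and C10-O11. C1 and O11 leave with the carbonyl oxygen as carbon dioxide. The six carbons remain as a benzene ring bearing the phenyl group on C10 and the hydroxymethyl group on C6.

From these structures one would expect a large driving force from the new ring and the departing carbon dioxide. The forecaster judged the transition state central because both bonds should lengthen before the new ring is felt. The forecaster reasoned that C10-O11 should break first. The forecaster thought the carbon-oxygen bond the weaker of the two. The phenyl group and the C6-C7 double bond were expected to spread the character building at C10. C4-C1 was expected to go in the same motion. The forecaster pictured one saddle point and no intermediate on a path of a single stage. The forecaster also guessed a figure for the barrier from that driving force.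

Now I follow the path. Unless something else is named, an energy here is an electronic energy at B3LYP-D3(BJ)/def2-SVP in the gas phase, and a barrier is counted from the minimum at the reactant end of the path. The bond orders are of Wiberg's kind, in the IAO basis.

My two bonds to watch are C4-C1 and C10-O11. 1% into the stretch of the path in which the bonds change, the electronic energy at B3LYP-D3(BJ)/def2-SVP in the gas phase stands at 4.6 kcal/mol above the minimum at the reactant end of the path; C4-C1 is 1.55 Å long (bond order 0.89), C10-O11 is 1.56 Å long (0.80).

Where does the transition state lie? The transition state comes at 31% of the stretch of the path in which the bonds change. The blind forecast that the transition state would be central does not hold: the two breaking bonds have made 31% of their change in bond order at the transition state, on average: by that measure (under 40% early, over 60% late) it is early; where it lies on the way, in per cent of the stretch, is another measure.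

Do C4-C1 and C10-O11 break together or one after the other? The blind forecast that C10-O11 would change before C4-C1 along the path holds: along the path C10-O11 changes before C4-C1. I pin that down for each bond. C10-O11 reaches half of its change at 33% of the stretch of the path in which the bonds change, and C4-C1 reaches half of its change at 56% of that stretch.

And the shape of the path? The blind forecast that the path would run in one stage holds: the path has a single stage.

How high is the saddle point? The calculation gives a 14.9 kcal/mol barrier in electronic energy above the minimum at the reactant end of the path at ωB97M-V/def2-TZVP//B3LYP-D3(BJ)/def2-SVP in the gas phase. Beside it stands a 10.1 kcal/mol barrier in electronic energy above the minimum at the reactant end of the path at B3LYP-D3(BJ)/def2-SVP in the gas phase. The blind forecast of 27.0 kcal/mol for the barrier in electronic energy above the minimum at the reactant end of the path at B3LYP-D3(BJ)/def2-SVP in the gas phase was 16.9 kcal/mol too high.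

I return to C4-C1 and C10-O11 beyond the saddle point. 95% into the stretch of the path in which the bonds change, the electronic energy at B3LYP-D3(BJ)/def2-SVP in the gas phase stands at 26.1 kcal/mol below the minimum at the reactant end of the path; C4-C1 is 2.35 Å long (bond order 0.10), C10-O11 is 2.38 Å long (0.02).

At 95% of that stretch the path is not yet at its end: the energy there lies 29.6 kcal/mol above the minimum at the product end of the path. The step has a reaction energy in electronic energy between the minima at the two ends of the path at B3LYP-D3(BJ)/def2-SVP in the gas phase that comes to -55.7 kcal/mol. This step's reaction energy is better taken from ωB97M-V/def2-TZVP, which on the same geometries gives -48.2 kcal/mol.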